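`ClC(Cl)(Cl)[C:6](=[NH:3])[O:7][CH2:8]/[CH:4]=[CH:9]/c1ccncc1`

In the reactant, C6 carries the trichloromethyl group, is double bonded to N3 and is single bonded to O7. O7 links C6 to the methylene carbon C8, C8 is joined to C4, and C4 is double bonded to C9. C9 bears the pyridine ring, attached through the ring carbon opposite the ring nitrogen. The step as drawn is `ClC(Cl)(Cl)[C:6](=[NH:3])[O:7][CH2:8]/[CH:4]=[CH:9]/c1ccncc1>>ClC(Cl)(Cl)[C:6]([NH:3][C@@H:9](c1ccncc1)[CH:4]=[CH2:8])=[O:7]`.

As drawn, from left to right, this step is a [3,3]-sigmatropic rearrangement of an allylic imidate to an amide (the Overman type).

In the product, N3 is bonded to C6 and C9, C6 is the carbonyl carbon bearing the trichloromethyl group, and C9 carries the pyridine ring, a hydrogen and the vinyl group made of C4 and C8. N3-C9 forms and O7-C8 breaks. C4-C9 drops to a single bond, C8-C4 rises to a double bond, N3-C6 drops to a single bond and C6-O7 rises to a double bond.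

From these structures one would expect a single passage over one saddle, with both bond changes in one stage. The forecaster reasoned that the trichloromethyl group would polarize the imidate and weaken O7-C8. It reasoned that the pyridine ring on C9 would stabilize positive or radical character as O7-C8 loosened. The forecaster concluded that O7-C8 would stretch first and would be the further along at the saddle. The forecaster assumed that the amide would be far more stable than the imidate, and it judged that the transition state would be central. The forecaster reasoned from the electron-poor imidate and the conjugating aryl group to a figure for the barrier.

For the path itself, unless something else is named, an energy here is an electronic energy at B3LYP-D3(BJ)/def2-SVP in the gas phase and a barrier is counted from the minimum at the reactant end of the path. Bond orders are Wiberg bond orders in the IAO basis and charges are IAO charges.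

For N3-C9 and O7-C8 along the path, once 1% of the stretch of the path in which the bonds change lies behind, the electronic energy at B3LYP-D3(BJ)/def2-SVP in the gas phase has come to 16.7 kcal/mol above the minimum at the reactant end of the path; N3-C9 measures 2.54 Å (bond order 0.04), O7-C8 measures 1.52 Å (0.83).

In which order do O7-C8 and N3-C9 change? The blind forecast that O7-C8 would change before N3-C9 along the path holds: along the path O7-C8 changes before N3-C9. In numbers, O7-C8 reaches half of its change at 33% of the stretch of the path in which the bonds change, and N3-C9 reaches half of its change at 59% of that stretch.

Where does the transition state lie? 42% of that stretch lies before the transition state. At that saddle, O7-C8 is further along than N3-C9 at the transition state. The blind forecast that the transition state would be central holds: early or late is judged here by the bond orders: on average the two forming and breaking bonds have come 46% of their way at the transition state (early under 40%, late over 60%), which makes it central; the place on the way, in per cent of the stretch, is a second measure. In the calculation the reacting atoms form a ring of six atoms at the transition state, in a chair shape. On the course of the path, the blind forecast that the path would run in one stage holds: the path runs in one stage.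

How high is the transition state? The calculation yields a 35.7 kcal/mol barrier in electronic energy above the minimum at the reactant end of the path at ωB97M-V/def2-TZVP//B3LYP-D3(BJ)/def2-SVP in the gas phase. Beside it stands a 29.8 kcal/mol barrier in electronic energy above the minimum at the reactant end of the path at B3LYP-D3(BJ)/def2-SVP in the gas phase. The blind forecast of 27.0 kcal/mol for the barrier in electronic energy above the minimum at the reactant end of the path at B3LYP-D3(BJ)/def2-SVP in the gas phase came out 2.8 kcal/mol too low.

Returning to N3-C9 and O7-C8, once 49% of the stretch of the path in which the bonds change lies behind, the electronic energy at B3LYP-D3(BJ)/def2-SVP in the gas phase has come to 29.4 kcal/mol above the minimum at the reactant end of the path; N3-C9 measures 2.16 Å (bond order 0.35), O7-C8 measures 2.11 Å (0.26). At 49% of that stretch the path is not yet at its end: the energy there lies 43.3 kcal/mol above the minimum at the product end of the path. The calculation gives a -13.9 kcal/mol reaction energy in electronic energy between the minima at the two ends of the path at B3LYP-D3(BJ)/def2-SVP in the gas phase.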